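`[N-:1]=[N+:6]=[O:2].C[Si](C)(C)/[CH:9]=[CH:3]/C`

Ring first: five reacting atoms, N1, N6 and O2 of `[N-:1]=[N+:6]=[O:2]`, with C3 and C9 of the alkene `C[Si](C)(C)/[CH:9]=[CH:3]/C`. C9 carries the trimethylsilyl group and C3 the methyl group. In the triatomic, N6 is the central atom, joined to both ends, N1 and O2. Each end has to bond to one alkene carbon, and there are two ways to pair them. Keep the numbering fixed: the labels mean the same atoms on both paths, and only the partner of each end changes.

The trimethylsilyl-bearing carbon at oxygen path is drawn as `[N-:1]=[N+:6]=[O:2].C[Si](C)(C)/[CH:9]=[CH:3]/C>>C[Si](C)(C)[C@@H:9]1[O:2][N:6]=[N:1][C@H:3]1C`. Two bonds form here, O2-C9 and N1-C3, while O2-N6 and C9-C3 each drop to a single bond. Its product is `C[C@@H:3]1[N:1]=[N:6][O:2][C@H:9]1[Si](C)(C)C`, and walking round the five-membered ring gives C9, O2, N6, N1, C3 and back to C9.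

The trimethylsilyl-bearing carbon at nitrogen path is drawn as `[N-:1]=[N+:6]=[O:2].C[Si](C)(C)/[CH:9]=[CH:3]/C>>C[Si](C)(C)[C@H:9]1[N:1]=[N:6][O:2][C@@H:3]1C`. Again two bonds form, now O2-C3 and N1-C9, while O2-N6 and C3-C9 each drop to a single bond. Its product is `C[C@H:3]1[O:2][N:6]=[N:1][C@@H:9]1[Si](C)(C)C`, with the ring walk C3, O2, N6, N1, C9 and back to C3. The trimethylsilyl group stands on the ring carbon bonded to oxygen in one product and on the ring carbon bonded to nitrogen in the other.

Three things to settle. How far have the new bonds come at each transition state? How high is each barrier, and which pairing does the calculation favour? What do the two products come to in energy?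

Bonds to begin with. By bond order is meant the Wiberg bond order in the IAO basis, at B3LYP-D3(BJ)/def2-SVP. Take the pairing with O2 on C9: O2-C9 stands at 36% of its change in bond order at the transition state of the trimethylsilyl-bearing carbon at oxygen path, and N1-C3 stands at 47% of its change in bond order. Now the pairing with O2 on C3: O2-C3 stands at 35% of its change in bond order at the transition state of the trimethylsilyl-bearing carbon at nitrogen path, and N1-C9 stands at 44% of its change in bond order. Side by side, the two paths are about the same in the mean share of their change in bond order that the two forming bonds have made and the synchronicity, all at the transition state.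

On to the energies. Here the level is ωB97M-V/def2-TZVP//B3LYP-D3(BJ)/def2-SVP in the gas phase, energies are told in electronic energy and a barrier is measured from the separated molecules, save where something else is named. Comparing the two saddle points, going from the trimethylsilyl-bearing carbon at nitrogen path to the trimethylsilyl-bearing carbon at oxygen path raises the barrier in electronic energy above the separated molecules at ωB97M-V/def2-TZVP//B3LYP-D3(BJ)/def2-SVP in the gas phase by 1.3 kcal/mol, from 26.4 kcal/mol to 27.7 kcal/mol. As for the fork, the trimethylsilyl-bearing carbon at nitrogen path is favoured over the trimethylsilyl-bearing carbon at oxygen path, of the paths computed.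

And the two ring products? The reaction energy in electronic energy between the separate, relaxed molecules of the two sides at ωB97M-V/def2-TZVP//B3LYP-D3(BJ)/def2-SVP in the gas phase on the trimethylsilyl-bearing carbon at nitrogen path, -13.6 kcal/mol, is lower than that on the trimethylsilyl-bearing carbon at oxygen path, -11.0 kcal/mol.

How far does the gap hang on the level? For the geometry's own level, the barrier in electronic energy above the separated molecules at B3LYP-D3(BJ)/def2-SVP in the gas phase on the trimethylsilyl-bearing carbon at nitrogen path, 20.6 kcal/mol, is lower than that on the trimethylsilyl-bearing carbon at oxygen path, 21.7 kcal/mol.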